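How high is the barrier of `CN(O)[C:5](O)([O:8][CH3:7])[O:3]C>>CN(O)[C:5](O)=[O:8].C[O:3][CH3:7]`, and what should I allow for on a next step of its kind?

Start with the bonds that have to be made and broken. C7-O3 has to be made, C7-O8 and O3-C5 have to be broken, and C5-O8 rises to a double bond. What is called its class here: steps of two public data sets, computed anew, whose bonds form, break and change in order between the same elements and in the same pattern as this one's.

Now take the structures one at a time. The reactant is `[CH3:7][O:8][C:5](O)([O:3]C)N(C)O`, an open-chain molecule with no ring anywhere, and it carries no formal charge. Its centre is C5, a carbon with four single bonds and no hydrogen: one goes to a hydroxyl group, one to O3, one to O8 and one to a nitrogen. That nitrogen carries a methyl group and a hydroxyl group of its own. O3 and O8 are both methoxy oxygens, so two methoxy groups share the same carbon. O8 bears the methyl carbon C7, and O3 bears the other methyl group, which stays on O3 throughout. The hydroxyl group on C5 and the whole nitrogen group appear nowhere in the list of changing bonds.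

At the saddle point, the reacting atoms C5, O3, C7 and O8 form a ring of four atoms.

One molecule gives two, both neutral as drawn. In `CN(O)[C:5](=[O:8])O`, a carbamic acid, C5 now bears the doubly bonded O8, the hydroxyl group and the nitrogen with its two substituents. In `C[O:3][CH3:7]`, dimethyl ether, O3 now bears two methyl groups, and C7 is one of them.

Barriers from the minimum at the reactant end of the path, in electronic energy, in the gas phase, on geometries optimised at B3LYP-D3(BJ)/def2-SVP. At B3LYP/def2-SVP this step's barrier is 74.7 kcal/mol, at B3LYP-D3(BJ)/def2-SVP 74.0 kcal/mol: a move by -0.7 kcal/mol. That move has a median of -0.7 kcal/mol in its class (112 steps computed alike) and runs from -1.5 kcal/mol to -0.1 kcal/mol in eight of ten: this step lies inside that span. In eight of ten or more of these steps the class's median, added to the barrier at B3LYP/def2-SVP, gave the barrier at B3LYP-D3(BJ)/def2-SVP to within 0.8 kcal/mol: on a next step of the class computed alike allow for that much. On this step itself 74.7 kcal/mol with the median added gives 74.0 kcal/mol, 0.0 kcal/mol from the 74.0 kcal/mol at B3LYP-D3(BJ)/def2-SVP: within that allowance; taken as it is, the barrier at B3LYP/def2-SVP misses that at B3LYP-D3(BJ)/def2-SVP by 0.7 kcal/mol; this step is one of the 112 steps counted.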